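I start with what the forecaster had. It saw the two drawn structures, the list of bonds that change, the level and the medium. It saw no energy, no distance and no frequency. I want to keep that line clean.

The reactant is `C[C:4](=O)[C@@:1]1(N)C[C:2]12C[CH2:6]2`. Two three-membered rings share the carbon C2. C1 carries the amino group and the acetyl carbon C4. C6 is a methylene carbon of the other ring. The product is `C[C:4](=O)[CH2:6]C[C:2]1=[C:1](N)C1`. I read off what must happen. C1-C4 breaks. C2-C6 breaks. C6-C4 forms. C1-C2 rises to a double bond. So the acetyl group leaves one ring carbon and ends on the methylene carbon, and the second ring opens into a chain.

Now the reasoning from the structures alone. The forecaster reasoned that the amino group would steady positive character on C1 as the acetyl group departs. It thought the carbonyl carbon should migrate readily, since the carbonyl could take up electron density from the breaking bond. The forecaster argued that opening one small ring should help the barrier, but that the relief would be only partial because the product keeps an unsaturated three-membered ring. It expected a concerted shift that would have to break two single bonds ahead of any payback from the new one. For C1-C4 the forecaster expected a pronounced stretch, because the acetyl group would have a long way to travel and the amino group should make that stretch affordable. For C2-C6 it expected a somewhat smaller stretch, since it thought that cleavage would be driven by the developing double bond. With both breaking bonds pictured as partly gone and the new bond still long, the forecaster concluded that the saddle point would be central.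

I turn to the calculation, geometry to begin with. At the saddle point the reacting atoms form a ring of four atoms. I take the acetyl bond. It starts with a C1-C4 distance of 1.51 Å at the reactant end of the path, and the optimised saddle point has a C1-C4 distance of 1.61 Å at the transition state. On this distance, the forecast of 2.20 Å for C1-C4 came out 0.59 Å too long.

Next the ring bond. The reactant minimum shows a C2-C6 distance of 1.48 Å at the reactant end of the path, and the saddle point shows a C2-C6 distance of 2.01 Å at the transition state. The forecast of 2.05 Å for C2-C6 came out 0.04 Å too long, which counts as a hit.

The new bond had no length committed to it, so I only note it: the structure has a C6-C4 distance of 1.82 Å. The mode that carries the system over has a single imaginary frequency of 635i cm-1.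

How high is the climb? A convention is needed here: barriers are counted from the minimum at the reactant end of the path; unless something else is named they are given in electronic energy, in the gas phase, at ωB97M-V/def2-TZVP//B3LYP-D3(BJ)/def2-SVP. The computed profile has a barrier in electronic energy above the minimum at the reactant end of the path at ωB97M-V/def2-TZVP//B3LYP-D3(BJ)/def2-SVP in the gas phase that comes to 77.1 kcal/mol. For the height, the blind forecast of 44.0 kcal/mol for the barrier in electronic energy above the minimum at the reactant end of the path at ωB97M-V/def2-TZVP//B3LYP-D3(BJ)/def2-SVP in the gas phase came out 33.1 kcal/mol too low. The other end of the path lies at a reaction energy of 8.5 kcal/mol in electronic energy between the minima at the two ends of the path at ωB97M-V/def2-TZVP//B3LYP-D3(BJ)/def2-SVP in the gas phase.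

What remains is where the saddle point sits between the two ends. I need bond orders for that, and bond orders are Wiberg bond orders in the IAO basis and charges are IAO charges, at B3LYP-D3(BJ)/def2-SVP. Bond by bond: C2-C6 has covered 72% of the way to its product bond order at the transition state, and C6-C4 has covered 63% of the way to its product bond order. For the acetyl bond, C1-C4 has covered 22% of the way to its product bond order. So the guess that both single bonds would break ahead of any payback from the new one does not hold: C1-C4 lags behind C6-C4. Averaging is done for me: on average the three forming and breaking bonds stand at 52% of their change in bond order. As to the position along the path, the blind forecast that the transition state would be central holds: the saddle point is central.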